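Notes to self, starting at the reactant end, where every bond is still as drawn. The reactant is `[H]/N=[C:2](/N)[N+:9]([O-:7])=[CH2:6]`. N9 carries three things: the oxygen O7 with its formal negative charge, the methylene carbon C6 through a double bond, and the amidine carbon C2 through a single bond. N9 itself has the formal positive charge. C2 in turn holds an amino group and an imino group, and these two stay on C2 all the way through.

The product is `[H]/N=[C:2](/N)[CH2:6][N:9]=[O:7]`. Here C2 sits on C6, C6 is joined to N9 by a single bond, and N9 is doubly bonded to O7, with no formal charges left. Written as one line the step is `[H]/N=[C:2](/N)[N+:9]([O-:7])=[CH2:6]>>[H]/N=[C:2](/N)[CH2:6][N:9]=[O:7]`.

Reading the two drawings against each other gives the bookkeeping. C6-C2 forms. C2-N9 breaks. C6-N9 drops to a single bond, and N9-O7 rises to a double bond. So the amidine carbon moves from nitrogen to the neighbouring carbon. At the saddle point C2, C6 and N9 make a three-membered ring, and O7 with its changing bond to N9 lies outside that ring.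

Questions to carry along. Where on the path does the transition state lie? Do the two bonds at C2 change together or one after the other? How high is the climb?

Two conventions for these notes: by bond order is meant the Wiberg bond order in the IAO basis, and what follows is electronic energy at B3LYP-D3(BJ)/def2-SVP in the gas phase wherever nothing else is named, with each barrier counted from the minimum at the reactant end of the path.

Now walk the path. Near the reactant end the things to look at are the gap between C6 and C2 and the state of the bond that holds C2 on N9: at 4% of the stretch of the path in which the bonds change the electronic energy at B3LYP-D3(BJ)/def2-SVP in the gas phase is 11.5 kcal/mol above the minimum at the reactant end of the path, with C6-C2 at 2.41 Å (bond order 0.01), C2-N9 at 1.63 Å (0.74).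

Next, the position of the saddle point. In the calculation the transition state comes at 55% of the stretch of the path in which the bonds change, and judged by how far the bond changes have come, the transition state is central.

What does the three-membered ring look like at that place? Both contacts of C2 are worth noting side by side: at 55% of the stretch of the path in which the bonds change the electronic energy at B3LYP-D3(BJ)/def2-SVP in the gas phase is 49.8 kcal/mol above the minimum at the reactant end of the path, with C6-C2 at 2.18 Å (bond order 0.31), C2-N9 at 2.03 Å (0.28).

On the question of the sequence, along the path C2-N9 changes before C6-C2.

The height of the climb is then the number to write down. The path's own level yields a barrier of 49.8 kcal/mol in electronic energy above the minimum at the reactant end of the path at B3LYP-D3(BJ)/def2-SVP in the gas phase. A single-point check on the same geometries comes out as a barrier of 50.2 kcal/mol in electronic energy above the minimum at the reactant end of the path at ωB97M-V/def2-TZVP//B3LYP-D3(BJ)/def2-SVP in the gas phase.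

Past the saddle point, look again at the same two distances, now near the product end, to see where C2 stands between its old partner and its new one: at 96% of the stretch of the path in which the bonds change the electronic energy at B3LYP-D3(BJ)/def2-SVP in the gas phase is 17.0 kcal/mol above the minimum at the reactant end of the path, with C6-C2 at 1.67 Å (bond order 0.84), C2-N9 at 2.23 Å (0.04).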